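Which bonds does the step `CC(=O)[N-:4][N+:6](C)=[CH2:1].C1CC1[CH:5]=[CH2:9]>>CC(=O)[N:4]1[N:6](C)[CH2:1][CH2:9][C@@H:5]1C1CC1` make and lose between its labelled atoms, and what stands at those atoms on each side? The step drawn here, read from left to right, is a 1,3-dipolar cycloaddition of an azomethine imine to an alkene. The bonds to be made are C1-C9 and N4-C5. C1-N6 drops to a single bond, and C9-C5 drops to a single bond. Two bonds form, and none breaks. The dipole is an open chain with formal charges on two adjacent nitrogens: N4 bears the negative charge and an acetyl group, while N6 bears the positive charge and a methyl group and is double-bonded to the methylene carbon C1. The other molecule is an alkene, in which C9 is the terminal methylene carbon and C5 carries one hydrogen and a cyclopropyl group. The product is a saturated five-membered ring of two adjacent nitrogens and three carbons, and it has no formal charges. Read round that ring, N4 is joined to N6, N6 to C1, C1 to C9, C9 to C5 and C5 back to N4. C1 and C9 each carry two hydrogens. C5 is a stereocentre, drawn with one defined configuration. The two levels differ in how the energy is computed, not in the structures: the geometries are those of B3LYP-D3(BJ)/def2-SVP; the energies are electronic, in the gas phase; by reaction energy is meant the difference between the separate, relaxed molecules of the two sides. At B3LYP-D3(BJ)/def2-SVP this step's reaction energy is -50.3 kcal/mol; at B3LYP-D3(BJ)/def2-TZVP it is -41.5 kcal/mol: the reaction energy shifts by +8.8 kcal/mol. Within the class, over 238 counted steps, the shift has its median at +8.8 kcal/mol; +8.0 kcal/mol to +10.1 kcal/mol holds eight of ten; among those counted, this step lies inside that span. For a further step in this class, the estimate of the reaction energy at B3LYP-D3(BJ)/def2-TZVP is the value at B3LYP-D3(BJ)/def2-SVP plus 8.8 kcal/mol, allowing 1.3 kcal/mol, as far as that span reaches from the median; what the margin covers is the shift's spread among the counted steps, not the error of either level. Worked on this step, -50.3 kcal/mol plus 8.8 kcal/mol makes -41.5 kcal/mol: the value at B3LYP-D3(BJ)/def2-TZVP, to the tenth.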